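How far along its path does the saddle point of the step `c1coc([C:8]2=[CH:6][CH2:1][CH2:11][CH:9]=[CH:13]2)c1.O=C1OC(=O)[CH:10]=[CH:5]1>>c1coc(-[c:8]2[cH:13][cH:9][cH:11][cH:1][cH:6]2)c1.O=C1OC(=O)[CH2:10][CH2:5]1` lie, and how does that place go with the reaction energy, inside the step's class and from class to class?

At the reactant end of the path, before any bond has started to change, two separate molecules stand as drawn. They are `c1coc([C:8]2=[CH:6][CH2:1][CH2:11][CH:9]=[CH:13]2)c1` and `O=C1OC(=O)[CH:10]=[CH:5]1`. The step drawn here, read from left to right, is a transfer of two hydrogens from a dihydroarene to an alkene, drawn as one step.

The dihydroarene is a ring of six carbons; reading round it gives C8, C6, C1, C11, C9 and C13. C8-C6 and C9-C13 are drawn as double bonds, and C8 and C13 are joined by a single bond, so the two double bonds are conjugated. C1 and C11 are the two saturated ring carbons. They are bonded to each other and each bears two hydrogens: H1 is one of those on C1, H11 one of those on C11. Beyond hydrogens and ring carbons, C1 and C11 bear nothing. C6 and C9, their neighbours in the ring, each carry one hydrogen, and so does C13. The one substituent is a furan ring on C8, bound through the furan carbon next to the ring oxygen. C8 stands two ring bonds from C1 and three from C11.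

The alkene is maleic anhydride, a five-membered ring of C5, C10, two carbonyl carbons and one ring oxygen. C5 and C10 are joined by the double bond, and each bears one hydrogen and one carbonyl carbon, so the two alkene carbons carry the same groups as drawn.

Two bonds break and two form. The H1-C1 bond breaks and H1-C5 forms; the C11-H11 bond breaks and H11-C10 forms. C5-C10 drops to a single bond, and the alkene becomes the saturated anhydride `O=C1CCC(=O)O1`. In the other molecule, C1-C11, C1-C6, C11-C9 and C8-C13, drawn single in the reactant, and C8-C6 and C9-C13, drawn double there, all become bonds of the benzene ring of `[cH:11]1[cH:9][cH:13][c:8](-c2ccco2)[cH:6][cH:1]1`. The furan ring stays on C8, and the carbonyl groups and the ring oxygen of the anhydride stay as drawn.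

At B3LYP-D3(BJ)/def2-SVP in the gas phase: electronic energies, counted from the complex of the two partners; a bond's progress is the share made of its change in Wiberg bond order between the path's two ends. This step's barrier is 25.5 kcal/mol and its reaction energy -40.8 kcal/mol. The saddle point in numbers: H1-C5 1.35 Å (bond order 0.46), H11-C10 1.75 Å (bond order 0.18), H1-C1 1.39 Å (bond order 0.43) and C11-H11 1.19 Å (bond order 0.72). 37%: so far, on the mean, the four forming and breaking bonds have come at the saddle point; over 33 steps of the class, computed alike, the median is 40%, and the middle eight tenths run from 39% to 41%: this step lies under the lower end of that span. Halved at the median of their reaction energies, -39.0 kcal/mol, these steps show a median of 40% at the saddle points of the more downhill half and of 41% in the other half: within a point of each other: in this class the two halves do not part; this step is of the more downhill half. The 154 classes computed alike, cut in three by their median reaction energies: in the most downhill third (-108.0 kcal/mol to -35.0 kcal/mol) the classes' saddle points lie at a median of 26%, in the middle third at 39%, in the third at the uphill end (-10.0 kcal/mol to +38.3 kcal/mol) at 51%; this step's class, at -39.0 kcal/mol, is of the first third; for related steps textbooks know this direction, the more downhill the earlier the saddle point, as the Hammond postulate. Within one point of the median of this step's class: there lie eight of ten or more of its steps, and so much a next step of the class has to allow for. With the geometries unchanged, a better level, ωB97M-V/def2-TZVP, gives this step a barrier of 35.8 kcal/mol.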